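`C/[N:7]=[CH:9]/[CH:6]=[C:8](/CC#N)[O:1][C:3](C)=O`

N7-C3 has to form and O1-C3 has to break in the reaction `C/[N:7]=[CH:9]/[CH:6]=[C:8](/CC#N)[O:1][C:3](C)=O>>C[N:7](/[CH:9]=[CH:6]\[C:8](CC#N)=[O:1])[C:3](C)=O`.

As drawn, from left to right, this step is a 1,5-shift of an acyl group from oxygen to nitrogen.

The reactant is an open chain. N7 carries a methyl group and is double-bonded to C9. C9 and C6 each bear one hydrogen and are joined by a single bond, and C6 is double-bonded to C8. C8 carries O1 and a methylene group that bears the cyano group. O1 is bonded to C3, the carbonyl carbon of an acetyl group.

In the product, N7 is an amide nitrogen with three single bonds, to its methyl group, to C3 and to C9. N7-C9 drops to a single bond, and C9-C6 rises to a double bond. C6-C8 drops to a single bond, and C8-O1 rises to a double bond, which makes C8 the carbonyl carbon of a ketone.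

The zero of every barrier is the reactant at its lowest located minimum; the geometries are those optimised in the gas phase, and a solvent model enters by single-point energies on them; every barrier here is an electronic energy at B3LYP-D3(BJ)/def2-SVP. This step's barrier is 8.0 kcal/mol in the gas phase and 6.2 kcal/mol in a conductor-like polarizable continuum model of acetonitrile, a shift of -1.8 kcal/mol with the change of medium. With 155 steps of this class counted, the shift of the barrier has -1.8 kcal/mol as its median and -2.9 kcal/mol to -0.5 kcal/mol as the span of eight in ten; this step belongs to those counted and lies within that span. If a further step of this class is in question, its barrier in the gas phase less 1.8 kcal/mol stands for the one in the conductor-like model of acetonitrile; the margin that goes with the estimate is 1.3 kcal/mol (so far does the span reach from its median); the margin speaks of the shift alone and leaves open whether the continuum model is right; the margin of this class is larger than half of its median shift (1.3 kcal/mol against 1.8 kcal/mol): in eight of ten counted steps the barrier shifts the same way, by -2.9 kcal/mol at one end and -0.5 kcal/mol at the other. For the step at hand, 8.0 kcal/mol less 1.8 kcal/mol gives 6.2 kcal/mol, the very value computed in the conductor-like model of acetonitrile, to the tenth; had nothing been taken off, 1.8 kcal/mol would lie between the two.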